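`C[C:6]#[N+:3][S-:4].C[C:1](c1cccnc1)=[CH2:2]`

I start with the three-atom end. C6 carries a methyl group and is triple-bonded to N3. N3 carries a formal positive charge. It is joined to S4, which carries a formal negative charge. So this partner has a carbon end and a sulfur end.

Now the alkene. C1 carries a methyl group and a pyridine ring. C2 is a methylene end, with only hydrogens on it. So the two alkene carbons differ: C1 has two carbon groups and C2 has none.

I write the reaction out: `C[C:6]#[N+:3][S-:4].C[C:1](c1cccnc1)=[CH2:2]>>C[C:6]1=[N:3][S:4][CH2:2][C@@:1]1(C)c1cccnc1`.

As drawn, from left to right, this step is a 1,3-dipolar cycloaddition of a nitrile sulfide to an alkene.

I read the bonds off the two sides. Two bonds form: C6-C1 and S4-C2. The carbon end of the first partner meets the substituted alkene carbon. The sulfur end meets the methylene end. C1-C2 drops to a single bond. C6-N3 is drawn triple on the left and double on the right.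

The product holds a five-membered ring. I walk round it to be sure: C6, N3, S4, C2, C1, and back to C6. C1 ends up bonded to four carbons: its methyl carbon, a carbon of the pyridine ring, C2 and C6. The pyridine ring and both methyl groups stand outside the list of changing bonds.

That settles what the drawings can tell me. Now the open questions. Where on the path does the transition state lie? How high does it stand? How many stages does the path have? Where along the stretch does each new bond reach the midpoint of its change?

I need two conventions for the numbers. By bond order is meant the Wiberg bond order in the IAO basis, by charge the IAO charge. The level is B3LYP-D3(BJ)/def2-SVP in the gas phase and the energies are given in electronic energy, unless something else is named; a barrier is counted from the complex of the two partners.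

I follow the path from the reactant end. The atoms to watch are the two pairs that must become bonded: C6 with C1, and S4 with C2. 25% into the stretch of the path in which the bonds change, the electronic energy at B3LYP-D3(BJ)/def2-SVP in the gas phase stands at 12.6 kcal/mol above the complex of the two partners; C6-C1 is 2.49 Å long (bond order 0.12), S4-C2 is 2.70 Å long (0.18).

Next I look for the top of the climb. Where is it? The transition state lies at 41% of the stretch of the path in which the bonds change. How high? The climb comes out as a barrier in electronic energy above the complex of the two partners at B3LYP-D3(BJ)/def2-SVP in the gas phase that comes to 14.9 kcal/mol. Beside it stands a barrier in electronic energy above the complex of the two partners at ωB97M-V/def2-TZVP//B3LYP-D3(BJ)/def2-SVP in the gas phase that comes to 17.5 kcal/mol.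

I place that saddle point against the bond changes. Judged by how far the bond changes have come, the transition state is early. And the shape of the whole path? The path has a single stage.

Now the two new bonds. Where along the stretch does each reach the midpoint of its change? C6-C1 is half changed at 55% of the stretch of the path in which the bonds change, and S4-C2 is half changed at 52% of that stretch.

Past the transition state I look at the same two pairs of atoms again. 98% into the stretch of the path in which the bonds change, the electronic energy at B3LYP-D3(BJ)/def2-SVP in the gas phase stands at 19.0 kcal/mol below the complex of the two partners; C6-C1 is 1.61 Å long (bond order 0.90), S4-C2 is 2.07 Å long (0.90). The point at 98% of that stretch is not the path's end: its energy stands 9.9 kcal/mol above the minimum at the product end of the path. The calculation gives a reaction energy of -28.9 kcal/mol in electronic energy between the minima at the two ends of the path at B3LYP-D3(BJ)/def2-SVP in the gas phase. B3LYP-D3(BJ)/def2-SVP puts this step's reaction energy too high: on the same geometries ωB97M-V/def2-TZVP gives -38.9 kcal/mol.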